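`CO/[CH:2]=[CH:8]/[CH:7]=[CH:3]/C.C[C:4]#[C:1]C#N`

What does exchanging the methoxy group on C2 for a hydroxymethyl group do to the barrier and to the transition state when this diene adds across the carbon-carbon triple bond of its partner?

The answer starts from the two reactions as drawn. The methoxy member is `CO/[CH:2]=[CH:8]/[CH:7]=[CH:3]/C.C[C:4]#[C:1]C#N>>CO[C@@H:2]1[CH:8]=[CH:7][C@H:3](C)[C:1](C#N)=[C:4]1C`, and the hydroxymethyl member is `C/[CH:3]=[CH:7]/[CH:8]=[CH:2]/CO.C[C:4]#[C:1]C#N>>C[C@H:3]1[CH:7]=[CH:8][C@@H:2](CO)[C:4](C)=[C:1]1C#N`. In both, the chain C2, C8, C7, C3 is the diene: C2 carries the group that varies and C3 carries a methyl group. The partner is the same in both, with a methyl group on C4 and a cyano group on C1. Two bonds form, C2-C4 and C3-C1, and a six-membered ring closes. In that ring C7-C8 rises to a double bond, while C3-C7 and C8-C2 drop to single bonds, and C1-C4 ends up as a double bond.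

The changed group sits directly on a reacting atom: C2 gains a bond in this step. Three questions are open. Does the barrier move, and in which direction? Which bond answers to the change, C2-C4 at the changed carbon, C3-C1 at the other end of the diene, or both? And what becomes of the energy of the whole step?

Unless the sentence names something else, read every energy as electronic energy at ωB97M-V/def2-TZVP on geometries from B3LYP-D3(BJ)/def2-SVP in the gas phase and every barrier as measured from the separated molecules. In the calculation, from the methoxy member to the hydroxymethyl member the barrier in electronic energy above the separated molecules at ωB97M-V/def2-TZVP//B3LYP-D3(BJ)/def2-SVP in the gas phase goes up by 1.2 kcal/mol, from 21.9 kcal/mol to 23.1 kcal/mol.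

Next comes the transition state of each member. For what follows, by bond order is meant the Wiberg bond order in the IAO basis, at B3LYP-D3(BJ)/def2-SVP. On the path, the transition state is early in both members. At the saddle point of each member the reacting atoms form a ring of six atoms.

The bond to take up at once is the one at the changed carbon, C2-C4. C2-C4 at the transition state of the hydroxymethyl member, 2.13 Å, is shorter than that bond at the transition state of the methoxy member, 2.20 Å. Then comes the bond at the other end of the diene, C3-C1, which joins the methyl-bearing carbon C3 to the cyano-bearing carbon C1. C3-C1 at the transition state of the hydroxymethyl member, 2.51 Å, is longer than that bond at the transition state of the methoxy member, 2.36 Å.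

Within each member the two new bonds can be set against each other. C3-C1 at the transition state of the methoxy member, 2.36 Å, is longer than C2-C4, 2.20 Å. C2-C4 at the transition state of the hydroxymethyl member, 2.13 Å, is shorter than C3-C1, 2.51 Å, and at the transition state of the hydroxymethyl member, C2-C4 is further along than C3-C1.

How far have the two forming bonds come on average? The mean share of their change in bond order that the two forming bonds have made at the transition state of the methoxy member, 30%, and that at the transition state of the hydroxymethyl member, 30%, are about the same. How evenly do they change? The synchronicity at the transition state of the hydroxymethyl member, 0.73, is smaller than that at the transition state of the methoxy member, 0.89.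

Where does the step end? In the computed energies, the reaction energy in electronic energy between the separate, relaxed molecules of the two sides at ωB97M-V/def2-TZVP//B3LYP-D3(BJ)/def2-SVP in the gas phase for the methoxy member, -58.4 kcal/mol, is higher than that for the hydroxymethyl member, -62.9 kcal/mol.

Beside the barriers already named stands a second computed pair: the barrier in electronic energy above the separated molecules at B3LYP-D3(BJ)/def2-SVP in the gas phase for the methoxy member, 15.8 kcal/mol, and that for the hydroxymethyl member, 16.1 kcal/mol, are about the same.

How does the barrier in this pair go with the C2-C4 distance at the transition state?

In this pair the lower barrier in electronic energy above the separated molecules at ωB97M-V/def2-TZVP//B3LYP-D3(BJ)/def2-SVP in the gas phase goes with the longer C2-C4 distance at the transition state.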